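The forecaster could see the two drawn structures, the list of bonds that change, and the setting in which the answer would be given; it could see no energy, no length and no bond order. The open chain is `C/[N:2]=[C:3](C)/[CH:9]=[CH:1]\N`, and the ring is `C[N:2]1[C@@H:1](N)[CH:9]=[C:3]1C`. In the chain, N2 carries a methyl group and is doubly bonded to C3, which carries a second methyl group. C3 is singly bonded to C9, and C9 is doubly bonded to C1, which bears the amino group. The two ends of this chain of four atoms are N2 and C1. In the product they are joined, so a ring of four atoms closes. C1-N2 forms. C9-C1 drops to a single bond, C3-C9 rises to a double bond, and C3-N2 drops to a single bond. C1 becomes a stereocentre.

The forecaster reasoned that this is a thermal ring closure of four electrons along the chain. It reasoned that the product would give up the conjugation of the open chain and its imine for a small ring, so that the step should cost energy overall. The forecaster concluded that the transition state should therefore lie late, with the termini already drawn close. The forecaster thought that the amino group on C1 would polarise the chain and ease the closure somewhat, but that the same delocalisation would stabilise the starting chain and would have to be given up on the way. On balance the forecaster expected a barrier close to that of the closure of an all-carbon diene to a cyclobutene. For the new bond the forecaster expected a distance shortened from the separation in the open chain, but still longer than a finished ring bond.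

Now the calculation, beginning with the geometry. At the saddle point the calculation gives a C1-N2 distance of 2.18 Å at the transition state, and the finished ring shows a C1-N2 distance of 1.54 Å at the product end of the path. For what comes next, by bond order is meant the Wiberg bond order in the IAO basis, by charge the IAO charge, at B3LYP-D3(BJ)/def2-SVP. The calculation gives C1-N2 with a bond order of 0.37 at the transition state, and C1-N2 stands at 37% of its change in bond order. Along the rest of the ring it finds C9-C1 with a bond order of 1.19, C3-C9 with a bond order of 1.44 and C3-N2 with a bond order of 1.43. The charges at the two termini are, by the calculation, 0.03 e on C1 at the reactant end of the path and -0.35 e on N2. At the saddle point they stand at 0.14 e on C1 at the transition state and -0.36 e on N2. As for the course of the closure, the path has a single stage.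

How high is the saddle point? On the energies, what follows is electronic energy at ωB97M-V/def2-TZVP on geometries from B3LYP-D3(BJ)/def2-SVP in the gas phase wherever nothing else is named, with each barrier counted from the minimum at the reactant end of the path. The calculation gives a barrier of 51.4 kcal/mol in electronic energy above the minimum at the reactant end of the path at ωB97M-V/def2-TZVP//B3LYP-D3(BJ)/def2-SVP in the gas phase. For the whole step it gives a reaction energy of 24.1 kcal/mol in electronic energy between the minima at the two ends of the path at ωB97M-V/def2-TZVP//B3LYP-D3(BJ)/def2-SVP in the gas phase. With other functionals, on this one geometry the barrier in electronic energy above the minimum at the reactant end of the path in the gas phase comes to 52.0 kcal/mol at B3LYP-D3(BJ)/def2-SVP, 53.3 kcal/mol at M06-2X/def2-TZVP and 51.4 kcal/mol at ωB97M-V/def2-TZVP.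

The verdicts come guess by guess. On the height: the blind forecast of 40.0 kcal/mol for the barrier in electronic energy above the minimum at the reactant end of the path at ωB97M-V/def2-TZVP//B3LYP-D3(BJ)/def2-SVP in the gas phase came out 11.4 kcal/mol too low. On the length of the new bond: the blind forecast of 2.05 Å for C1-N2 at the transition state came out 0.13 Å too short, which counts as a hit. On the place of the saddle point along the path: the blind forecast that the transition state would be late does not hold: this is an early transition state.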